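`C[C:10]#[N+:5][CH-:3]/[CH:1]=[C:2](/c1cccc(F)c1)[CH3:7]`

What does this ylide become on the other side of the step, atom by atom, and what does that come to in numbers?

Start with what sits on the atoms that react. C10, the nitrile carbon, carries a methyl group and no hydrogen, and N5 beside it bears the formal plus charge. C3 bears the formal minus charge. C7 is the carbon of a methyl group on C2, and C2 also holds a phenyl ring with fluorine in the meta position. With labels on the reacting atoms, the step is `C[C:10]#[N+:5][CH-:3]/[CH:1]=[C:2](/c1cccc(F)c1)[CH3:7]>>C/[CH:10]=[N:5]/[CH:3]=[CH:1]\[C:2](c1cccc(F)c1)=[CH2:7]`. The step drawn here, read from left to right, is a [1,6] shift of hydrogen from a methyl group, cis to the dipole on the far carbon of the vinyl group, to the nitrile carbon of a C-vinyl nitrile ylide, giving a 2-azatriene.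

The left side is one molecule with two opposite formal charges; the right side is one molecule with none. Set the two sides against each other, and one bond is new: H7-C10 forms, which gives the nitrile carbon its hydrogen. One bond is gone: H7-C7 breaks, which leaves C7 as a methylene end. Along the carbon chain, C7-C2 rises to a double bond, C2-C1 drops to a single bond, and C1-C3 rises to a double bond. The triple bond from the nitrile carbon to nitrogen is drawn as a double bond on the right, and that carbon is now an imine carbon.

Throughout this class one molecule becomes another; the level is B3LYP-D3(BJ)/def2-SVP in the gas phase, for geometries and harmonic frequencies too; each reaction energy is the difference between the reactant and the product, each at its lowest located minimum: what the product side has, less what the reactant side has; 298.15 K, every species an ideal gas at 1 atm; the entropy term means minus the temperature times the entropy of the product side less that of the reactant side, so lost entropy shows as a plus. This step's reaction energy: -18.5 kcal/mol in electronic energy, -16.3 kcal/mol in free energy; the correction is +2.2 kcal/mol. The number of molecules stays the same, so translation and nearly all rotation carry over: the entropy term alone comes to +1.9 kcal/mol; the remaining +0.3 kcal/mol of the correction comes from zero-point energy and thermal enthalpy. Leaving the class aside and counting all 17,607 computed steps in which one molecule becomes another, none larger than 26 non-hydrogen atoms, the middle one of the corrections is +0.1 kcal/mol; four in five stay between -1.6 kcal/mol and +3.1 kcal/mol; where no class is known, the rule by the count of molecules adds nothing to the electronic reaction energy; keep a margin of 3.0 kcal/mol. Narrowed to this class (166 counted steps) the median correction is +2.2 kcal/mol and four in five fall between +1.3 kcal/mol and +3.2 kcal/mol; the step told here stands inside that range. For a further step of the class: add 2.2 kcal/mol to its electronic reaction energy to obtain the one in free energy; margin 1.0 kcal/mol, and at least four in five of the counted corrections lie that near the median; it is the correction's spread that the margin measures: how accurate the reaction energy is at this level is another matter. This step by the count of molecules: -18.5 kcal/mol unchanged, against -16.3 kcal/mol from the calculation, a gap of 2.2 kcal/mol, inside the count's margin of 3.0 kcal/mol. With the class's median, -18.5 kcal/mol plus 2.2 kcal/mol, the estimate for this step, -16.3 kcal/mol, meets the computed value to the tenth; on this step the class's rule is the closer of the two. This step's electronic reaction energy is better taken from ωB97M-V/def2-TZVP, which on the same geometries gives -25.7 kcal/mol.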